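Trust nothing that has not been counted, and start with what is drawn. At the reactant end of the path stand two molecules: `COC(=O)c1c[nH:9][c:4](=[O:3])cn1`, a six-membered ring with two ring nitrogens and a methyl ester group, and one water molecule, `[OH2:5]`. N9 carries H9, and its ring neighbour C4 carries O3 as a carbonyl oxygen. The water holds H5 on O5. The whole change, with the reacting atoms labelled, is `COC(=O)c1c[nH:9][c:4](=[O:3])cn1.[OH2:5]>>COC(=O)c1c[n:9][c:4]([OH:3])cn1.[OH2:5]`. Read the two sides atom by atom. H9 leaves N9 and ends on O5, so H9-N9 breaks and H9-O5 forms. H5 leaves O5 and ends on O3, so O5-H5 breaks and O3-H5 forms. C4-O3 drops to a single bond, and O3 now carries a hydrogen. The water on the right keeps O5 and has exchanged H5 for H9.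

The step drawn here, read from left to right, is a tautomerisation by a 1,3-proton shift over one relay molecule.

A sceptic wants the terms stated at the outset. The setting, unless another is named: electronic energy, B3LYP-D3(BJ)/ma-def2-SVP (with p functions on hydrogen), a conductor-like polarizable continuum model of water; a barrier is measured from the complex of the two partners; the geometries were optimised in that medium too. Charges are IAO charges and bond orders are Wiberg bond orders in the IAO basis.

Near the start of the stretch, how far does H9 stand from O5, and H5 from O3? Once 5% of the stretch of the path in which the bonds change lies behind, the electronic energy at B3LYP-D3(BJ)/ma-def2-SVP (with p functions on hydrogen) in a conductor-like polarizable continuum model of water has come to 1.6 kcal/mol above the complex of the two partners; H9-O5 measures 1.72 Å (bond order 0.11), O3-H5 measures 1.72 Å (0.12), H9-N9 measures 1.04 Å (0.76), O5-H5 measures 0.99 Å (0.75).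

Now the shape of the whole path. The path has a single stage. Where, then, does the transition state lie? The transition state lies at 52% of the stretch of the path in which the bonds change. And how high does it stand? The calculation gives a barrier in electronic energy above the complex of the two partners at B3LYP-D3(BJ)/ma-def2-SVP (with p functions on hydrogen) in a conductor-like polarizable continuum model of water that comes to 14.9 kcal/mol. Alongside it stands a barrier in electronic energy above the complex of the two partners at ωB97M-V/def2-TZVP//B3LYP-D3(BJ)/ma-def2-SVP (with p functions on hydrogen) in a conductor-like polarizable continuum model of water that comes to 16.0 kcal/mol.

A height says nothing yet about the individual bonds, and each moving hydrogen deserves its own question. Take H9, between N9 and O5. Do H9-N9 and H9-O5 change one after the other, or together? Along the path H9-O5 and H9-N9 change together. Take H5, between O5 and O3. Do O5-H5 and O3-H5 change one after the other, or together? Along the path O3-H5 and O5-H5 change together.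

Now compare the two hydrogens at the saddle point. How does O5-H5 stand against O3-H5 there? O5-H5 and O3-H5 are about equally far along at the transition state. And H9-N9 against O5-H5? H9-N9 is further along than O5-H5 at the transition state. How far have all four bonds come at that point? At the transition state the four forming and breaking bonds stand, on average, at 49% of their change in bond order; under 40% counts as early and over 60% as late, so it is central; the per cent of the stretch measures something else, the place on the way.

O5 is the atom that H5 leaves and H9 reaches. Past the saddle point, what remains of H9-N9 and O5-H5, and what lengths have H9-O5 and O3-H5 taken? Once 98% of the stretch of the path in which the bonds change lies behind, the electronic energy at B3LYP-D3(BJ)/ma-def2-SVP (with p functions on hydrogen) in a conductor-like polarizable continuum model of water has come to 5.8 kcal/mol above the complex of the two partners; H9-O5 measures 0.99 Å (bond order 0.73), O3-H5 measures 1.01 Å (0.69), H9-N9 measures 1.77 Å (0.14), O5-H5 measures 1.63 Å (0.17). For the whole step the calculation finds a reaction energy in electronic energy between the minima at the two ends of the path at B3LYP-D3(BJ)/ma-def2-SVP (with p functions on hydrogen) in a conductor-like polarizable continuum model of water that comes to 4.8 kcal/mol.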